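Which bonds change when this sulfine meets this alkyne, and how high is the barrier of the step?

Let us read the groups at the reacting atoms off the reaction as drawn: `Clc1cccc(/[CH:8]=[S+:4]/[O-:6])c1.C[C:5]#[C:1]C(F)F>>C[C:5]1=[C:1](C(F)F)[O:6][S:4][C@@H:8]1c1cccc(Cl)c1`. The step drawn here, read from left to right, is a 1,3-dipolar cycloaddition of a sulfine (a thiocarbonyl oxide) to an alkyne.

The sulfine `[O-:6]/[S+:4]=[CH:8]/c1cccc(Cl)c1` holds a chain of three reacting atoms: C8, S4 and O6. C8 carries one hydrogen and a phenyl ring, and that ring has a chlorine atom meta to C8. A double bond joins C8 to S4. S4 carries the formal plus charge, and O6, bonded to S4 alone, carries the formal minus charge. The alkyne `C[C:5]#[C:1]C(F)F` has its triple bond between C5 and C1. C5 bears a methyl group and C1 bears a difluoromethyl group, and neither of these two carbons has a hydrogen.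

Now put the two ends of the chain onto the two ends of the triple bond. Two bonds form: C8-C5 joins the carbon end of the sulfine to the carbon with the methyl group, and O6-C1 joins the oxygen end to the carbon with the difluoromethyl group. In the same step C8-S4 drops to a single bond and C5-C1 drops to a double bond.

The new ring of five atoms in `C[C:5]1=[C:1](C(F)F)[O:6][S:4][C@@H:8]1c1cccc(Cl)c1` has S4 and O6 as neighbours, carries its double bond between C5 and C1, and shows no formal charges. C8 is now a stereocentre, drawn with one defined configuration.

Both barriers are electronic energies in the gas phase, counted from the complex of the two partners, on geometries from B3LYP-D3(BJ)/def2-SVP. The barrier of this step: 17.7 kcal/mol at B3LYP-D3(BJ)/def2-SVP; 22.7 kcal/mol at B3LYP-D3(BJ)/def2-TZVP; the move, +5.0 kcal/mol. The 42 steps of its class computed alike show +4.8 kcal/mol in the median for that change, eight of ten between +3.8 kcal/mol and +5.6 kcal/mol: this step lies inside that span. Add the class's median to a barrier at B3LYP-D3(BJ)/def2-SVP: in eight of ten or more of these steps the sum lay within 1.0 kcal/mol of the barrier at B3LYP-D3(BJ)/def2-TZVP; on a next step of the class allow for as much. This step's own sum, 22.5 kcal/mol, misses its barrier at B3LYP-D3(BJ)/def2-TZVP by 0.2 kcal/mol: within the allowance; taken as it is, the barrier at B3LYP-D3(BJ)/def2-SVP misses that at B3LYP-D3(BJ)/def2-TZVP by 5.0 kcal/mol; this step is one of the 42 steps counted.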